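`[CoH:4]<-1(<-[C-]#[O+])(<-[C-:3]#[O+])(<-[P:1](c2ccccc2)(c2ccccc2)c2ccccc2)<-[CH:2](=[CH2:6]1)c1cc(sc1)CN[C@H]1[C@@H]([C@@H]2C[C@H](C1)C2(C)C)C`

Next to the cobalt sit a hydride, H4, and a side-on alkene, C2 double-bonded to C6, with a thienyl ring on C2. Further out, that ring holds an aminomethyl arm ending in a pinanyl group. Here is the cobalt hydride alkene complex going over to its alkyl: `[CoH:4]<-1(<-[C-]#[O+])(<-[C-:3]#[O+])(<-[P:1](c2ccccc2)(c2ccccc2)c2ccccc2)<-[CH:2](=[CH2:6]1)c1cc(sc1)CN[C@H]1[C@@H]([C@@H]2C[C@H](C1)C2(C)C)C>>[Co:4](<-[C-:3]#[O+])([CH2:6][CH2:2]c1cc(CN[C@H]2[C@@H]([C@@H]3C[C@H](C2)C3(C)C)C)sc1)(<-[P:1](c1ccccc1)(c1ccccc1)c1ccccc1)<-[C-]#[O+]`

In kind, the step is an insertion of an alkene into a cobalt-hydrogen bond that gives the linear alkyl. C2-H4 forms and C2-C6 drops to a single bond while Co4-H4 and Co4-C2 turn into an agostic contact. At the start Co4 holds triphenylphosphine and two carbon monoxide ligands. In the end drawing C6 holds Co4 through a single bond, and the phosphine and both carbon monoxides stay on the metal. At the start the alkene is already lined up with the bond from Co4 to H4. Energies and coordinates are those of OrbMol v2, which is a neural network potential; OrbMol v2 was fitted to ωB97M-V/def2-TZVPD, and a small network trained at that level on similar steps corrected both geometries and energies. The complex was computed as a singlet at all three points.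

The forecaster had the drawing, the kind of step, the method and a note on the starting form, but no number. The forecaster counted a full electron count on the metal and reasoned that insertion would leave an unsaturated alkyl, trading the alkene hold and the electron count for a strong carbon-hydrogen bond. It expected a weak agostic contact in the product to repay part of that loss, perhaps from the new C2-H4 bond or a neighbouring bond. It judged the hydride a very mobile migrating group, its spherical orbital able to bond in more than one direction at once, and it reasoned that little reorganisation was needed, which pointed to a small barrier. It took the strong donor P1 to weaken and activate Co4-H4, expected the bulk of that phosphine to find relief in the lower-coordinate alkyl, and judged that the carbon monoxides kept the metal electron-poor enough for the alkene to be receptive. The forecaster also noted that delivering H4 to C2, the carbon bearing the thienyl ring, cost some conjugation and added slight crowding, while the ring offered only modest stabilisation of developing charge. It expected the remote amine side chain to hardly matter unless it folded towards the open site. It therefore committed to a small barrier, a mildly downhill step and a fairly early, hydride-like saddle with the hydrogen bridging.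

Time to see what the calculation did with all that. The measure is gas-phase electronic energy, from the starting minimum. The step climbs over a 5.5 kcal/mol barrier. The path was followed from a single initial conformer. Is the step downhill, as the forecaster committed to? The second minimum sits 4.5 kcal/mol above the first, leaving a return barrier of 1.0 kcal/mol.

Read the next lines as a film of the hydrogen's trip from metal to carbon. C2-H4 is 1.57 Å at the top of the barrier and 1.27 Å in the final form. Co4-H4 passes from 1.47 Å in the starting form to 1.49 Å at the top of the barrier and to 1.58 Å in the final form. In the starting form Co4-C2 is 2.26 Å, at the top of the barrier 2.14 Å, in the final form 2.14 Å. At the end H4 and C2 are held by Co4 in an agostic contact, which the drawing leaves out. The rest of the frame gets its own shots. C2-C6 is 1.36 Å in the starting form, 1.41 Å at the top of the barrier and 1.47 Å in the final form. Co4-C6 is 2.07 Å at the top of the barrier and 1.98 Å in the final form. Co4-C3 is 1.76 Å in the starting form, 1.79 Å at the top of the barrier and 1.81 Å in the final form, and Co4-P1 measures 2.17 Å at the top of the barrier, against 2.20 Å in the starting form and 2.15 Å in the final form. On Co4, P1 starts opposite H4, and at the end it still stands opposite H4.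

Now the scorecard, energies first, then the saddle geometry. The guess for the barrier, 8.0 kcal/mol, turned out 2.5 kcal/mol too high, and on the end minus the start the forecaster named -5.0 kcal/mol, which is 9.5 kcal/mol too low. On C2-H4 at the transition state the forecaster offered 1.72 Å, which is 0.15 Å too long, and for Co4-H4 in the transition state the guess was 1.54 Å, 0.05 Å too long.

Last, the fine print. One barrier of the step, forward or back, is near the method's error. The electronic energies include no zero-point energy, and a hydrogen moves in this step. One arrangement of the ligands was computed. No other reactive group of the molecule was tried. The remaining steps of the cycle were not calculated. The drawing fixed which carbon ends on cobalt, and the calculation did not choose it.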